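Let me look at what I have. The starting structure is `CO[C:2](=[CH2:5])[O:3][CH2:7]/[CH:6]=[CH:1]/C1CCC1`. C2 carries a methoxy group and O3, and its double bond runs to the methylene end C5. O3 is also bonded to the methylene C7. C7 is joined to C6, and C6 is double-bonded to C1. C1 carries the cyclobutyl group and a hydrogen. I count six atoms in a row: C5, C2, O3, C7, C6, C1. The two ends of that row are C5 and C1.

Now I write down what must change. C5-C1 forms. O3-C7 breaks. C2-O3 rises to a double bond, and C7-C6 rises to a double bond. C5-C2 drops to a single bond, and C6-C1 drops to a single bond. That settles the bonds. The product is `[CH2:7]=[CH:6][C@@H:1]([CH2:5][C:2](=[O:3])OC)C1CCC1`. In it, C5 stands next to the ester group, and the methoxy group has stayed on C2. C1 now carries the cyclobutyl group, a vinyl group, C5 and a hydrogen.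

The whole step reads `CO[C:2](=[CH2:5])[O:3][CH2:7]/[CH:6]=[CH:1]/C1CCC1>>CO[C:2]([CH2:5][C@@H:1](C1CCC1)[CH:6]=[CH2:7])=[O:3]`. The same list of bonds serves both paths, from the same starting structure to the same product. The fork lies in the name alone: the reacting atoms form a ring of six atoms, a chair on one path and a boat on the other.

One convention before I go on: by bond order is meant the Wiberg bond order in the IAO basis, at B3LYP-D3(BJ)/def2-SVP. Now I fix my questions. Which of C5-C1 and O3-C7 has come further at each transition state? How high is each barrier? Which distance differs between the two shapes?

I take the chair path. Its saddle point shows lengths of 2.50 Å for C5-C1 and 1.88 Å for O3-C7 at the chair transition state. On the two bonds in play, at the chair transition state, O3-C7 is further along than C5-C1. I move on to the boat path. In the calculation, its saddle point has lengths of 2.57 Å for C5-C1 and 1.90 Å for O3-C7 at the boat transition state. The same question gets its answer here: at the boat transition state, O3-C7 is further along than C5-C1. Where do these saddle points stand on the way from reactant to product? The transition state is early in both paths. Setting the two structures next to each other, I note that the two paths are about the same in the O3-C7 distance, the share of its change in bond order that C5-C1 has made and the share of its change in bond order that O3-C7 has made, all at the transition state.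

Now I turn to the heights. Barriers are counted from the reactant at its lowest located minimum; unless something else is named they are given in electronic energy, in the gas phase, at ωB97M-V/def2-TZVP//B3LYP-D3(BJ)/def2-SVP. Taking the two shapes in turn, from the boat path to the chair path the barrier in electronic energy above the reactant at its lowest located minimum at ωB97M-V/def2-TZVP//B3LYP-D3(BJ)/def2-SVP in the gas phase goes down by 2.3 kcal/mol, from 26.3 kcal/mol to 24.0 kcal/mol. For the verdict, the chair path is favoured over the boat path, of the paths computed. What about the product side of the two paths? The reaction energy in electronic energy between the separate, relaxed molecules of the two sides at ωB97M-V/def2-TZVP//B3LYP-D3(BJ)/def2-SVP in the gas phase on the boat path, -35.2 kcal/mol, and that on the chair path, -35.2 kcal/mol, are about the same. I check the barriers once more, with the energies from the geometry calculation: the barrier in electronic energy above the reactant at its lowest located minimum at B3LYP-D3(BJ)/def2-SVP in the gas phase on the boat path, 20.9 kcal/mol, is higher than that on the chair path, 19.2 kcal/mol.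

One question is still open. Which distance differs at the two saddle points? C5-C1 at the chair transition state, 2.50 Å, is shorter than that bond at the boat transition state, 2.57 Å. Does the barrier go with the C5-C1 distance at the transition state?

In this pair the lower barrier in electronic energy above the reactant at its lowest located minimum at ωB97M-V/def2-TZVP//B3LYP-D3(BJ)/def2-SVP in the gas phase goes with the shorter C5-C1 distance at the transition state.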